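Notes on one step, for later. Start at the reactant end of the path: `C[C:3]1=[CH:7][C@@H:6](OC(F)(F)F)[O:5]1`, a four-membered ring of three carbons and one oxygen. Going round the ring, the atoms are C3, C7, C6 and O5. C3 carries the methyl group and a double bond to C7. C6 carries one hydrogen and the trifluoromethoxy group, and it is joined by a single bond to O5, which links back to C3. The step as drawn, with labels on the reacting atoms: `C[C:3]1=[CH:7][C@@H:6](OC(F)(F)F)[O:5]1>>C[C:3](/[CH:7]=[CH:6]\OC(F)(F)F)=[O:5]`. The step drawn here, read from left to right, is a four-electron ring opening of a 2H-oxete.

Compare the two sides atom by atom. The ring is gone in `C[C:3](=[O:5])/[CH:7]=[CH:6]\OC(F)(F)F`: C3 still holds the methyl group and O5, C6 still holds the trifluoromethoxy group, and the carbon chain runs from C3 through C7 to C6. O5-C6 breaks. O5-C3 rises to a double bond. C7-C6 rises to a double bond. C3-C7 drops to a single bond. So one bond breaks, no new bond forms, and three bonds change order.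

Conventions for these notes: barriers are counted from the minimum at the reactant end of the path; unless something else is named they are given in electronic energy, in the gas phase, at B3LYP-D3(BJ)/def2-SVP. Also, by bond order is meant the Wiberg bond order in the IAO basis, by charge the IAO charge.

The bond to watch is O5-C6, the one that breaks. In the calculation, 4% into the stretch of the path in which the bonds change, the electronic energy at B3LYP-D3(BJ)/def2-SVP in the gas phase stands at 4.8 kcal/mol above the minimum at the reactant end of the path; O5-C6 is 1.59 Å long (bond order 0.83).

Where does the transition state lie? The transition state comes at 69% of the stretch of the path in which the bonds change. Judged by how far the bond changes have come, the transition state is late.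

How high is the climb to it? The computed climb comes out as a barrier in electronic energy above the minimum at the reactant end of the path at B3LYP-D3(BJ)/def2-SVP in the gas phase that comes to 30.5 kcal/mol. Right beside it stands a barrier in electronic energy above the minimum at the reactant end of the path at ωB97M-V/def2-TZVP//B3LYP-D3(BJ)/def2-SVP in the gas phase that comes to 34.4 kcal/mol.

Where on the stretch does O5-C6 reach the middle of its change? O5-C6 reaches half of its change at 61% of the stretch of the path in which the bonds change.

In how many stages do the bonds change? Along the path the bonds change in one stage.

Now O5-C6 again, at the transition state. 69% into the stretch of the path in which the bonds change, the electronic energy at B3LYP-D3(BJ)/def2-SVP in the gas phase stands at 30.5 kcal/mol above the minimum at the reactant end of the path; O5-C6 is 2.11 Å long (bond order 0.39). At 69% of that stretch the path is not yet at its end: the energy there lies 52.7 kcal/mol above the minimum at the product end of the path. Across the whole path the calculation gives a -22.2 kcal/mol reaction energy in electronic energy between the minima at the two ends of the path at B3LYP-D3(BJ)/def2-SVP in the gas phase.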